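A: What happens to the ring in `CCO[C@@H:6]1[CH:5]=[C:2](C)[O:1]1>>CCO/[CH:6]=[CH:5]\[C:2](C)=[O:1]`, and how high is the barrier for it?

B: One bond has to break, O1-C6, and no bond forms between atoms that were unbonded. Everything else is a change of order between atoms that stay joined. O1-C2 rises to a double bond, C5-C6 rises to a double bond, and C2-C5 drops to a single bond.

Now read the reactant atom by atom. It has a ring of four atoms, and walking around it you meet O1, C2, C5 and C6, with C6 joined back to O1. The ring's double bond lies between C2 and C5. C2 carries a methyl group, C5 carries one hydrogen, and C6 carries an ethoxy group and one hydrogen, which makes C6 a stereocentre.

Then follow each atom into the product. O1 starts with two ring bonds and ends as the oxygen of a ketone, bound to C2 alone. C2 holds O1, the methyl group and C5. C5 keeps its hydrogen and stays bound to both C2 and C6. C6 keeps its ethoxy group and its hydrogen, and it is now an alkene carbon, so the stereocentre is gone. The ring is gone too, and an open chain stands in its place: ethoxy group, C6, C5, C2. As drawn, the ethoxy group and C2 stand on the same side of the double bond between C5 and C6. That is the whole of the change as drawn.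

No structure was relaxed in a solvent: each number there rests on single points at the gas-phase geometries and is set against the gas phase; energies are electronic, at B3LYP-D3(BJ)/def2-SVP, the barrier counted from the minimum at the reactant end of the path; 0.5 kcal/mol or less counts as about the same. The calculation finds a barrier of 17.3 kcal/mol in the gas phase for this ring opening. With the conductor-like model, acetonitrile lowers the barrier by 2.2 kcal/mol; toluene lowers it by 1.2 kcal/mol. C6 carries its ethoxy group through the step, and C2 its methyl group. With SMD, acetonitrile lowers the barrier by 1.7 kcal/mol; toluene lowers it by 0.7 kcal/mol. Which of the two continuum models is used, the conductor-like one or SMD, moves the barrier by no more than 0.5 kcal/mol for either solvent. The charges are IAO charges. The labelled atoms are O1, C2, C5 and C6, which make up the ring of the drawn reactant; at them O1-C6 breaks, O1-C2 rises to a double bond, C5-C6 rises to a double bond, and C2-C5 drops to a single bond. The labelled atoms bear 0.30 e more charge, whatever its sign, at the transition state than at the reactant end of the path. In every 100 steps computed alike whose labelled atoms bear over 0.10 e more charge, signs aside, at the transition state, acetonitrile in the conductor-like model lowers the barrier in 64, raises it in 15 and leaves it about the same in 21: this step belongs to the 64 with the lower barrier; in SMD acetonitrile lowers this step's barrier.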